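Bonds to track in `COC(OC)c1cc[c:3](-[c:9]2[n:7][o:1][c:6](=O)[o:4]2)o1>>COC(OC)c1cc[c:3]([N:7]=[C:9]=[O:4])o1.O=[C:6]=[O:1]`: C3-N7 forms, while C3-C9, N7-O1 and C6-O4 break. Note to self, walk the atoms through it. The reactant has two five-membered rings joined by one bond, and an acetal carbon with two methoxy groups sits on one of them. No bond at that acetal carbon has to change. N7 gives up O1 and ends on C3, in the place C9 held. C9 keeps N7 and O4 and becomes the central carbon of the isocyanate, and C9-O4 rises to a double bond. C6 keeps O1 and its carbonyl oxygen and departs as carbon dioxide, and O1-C6 rises to a double bond.

The step drawn here, read from left to right, is a loss of carbon dioxide from a dioxazolone to an isocyanate (the Lossen type).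

What is open: how high is the saddle point on this path? And how many different numbers can correctly be called its barrier?

Convention for these notes: unless the sentence names something else, read every energy as electronic energy at ωB97M-V/def2-TZVP on geometries from B3LYP-D3(BJ)/def2-SVP in the gas phase and every barrier as measured from the reactant at its lowest located minimum. On that footing the step has a barrier of 42.8 kcal/mol at ωB97M-V/def2-TZVP//B3LYP-D3(BJ)/def2-SVP in the gas phase, in electronic energy, above the reactant at its lowest located minimum.

Now walk through the kinds of energy for this one saddle point. With zero-point energy included, the calculation arrives at a barrier of 39.9 kcal/mol at ωB97M-V/def2-TZVP//B3LYP-D3(BJ)/def2-SVP in the gas phase, in electronic energy with zero-point energy, above the reactant at its lowest located minimum. Enthalpy is the next stop, and there the step carries a barrier of 40.5 kcal/mol at ωB97M-V/def2-TZVP//B3LYP-D3(BJ)/def2-SVP in the gas phase, in enthalpy, above the reactant at its lowest located minimum.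

Next comes the activation quantity that enters the rate constant in transition state theory: the difference between the transition state and the reactant at a chosen temperature and standard state.

For the harmonic treatment, the step has a barrier of 39.2 kcal/mol at ωB97M-V/def2-TZVP//B3LYP-D3(BJ)/def2-SVP in the gas phase, in free energy (harmonic, 1 atm), above the reactant at its lowest located minimum. The functional used for the geometries has its own figure for this comparison: at B3LYP-D3(BJ)/def2-SVP in the gas phase, free energy (harmonic, 1 atm) in place of electronic energy lowers the barrier, counted from the reactant at its lowest located minimum, by 3.6 kcal/mol. Treating the low modes after Grimme brings a barrier of 39.3 kcal/mol at ωB97M-V/def2-TZVP//B3LYP-D3(BJ)/def2-SVP in the gas phase, in free energy (low modes after Grimme, 1 atm), above the reactant at its lowest located minimum.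

The standard state is the end of the walk. The harmonic route arrives at a barrier of 39.2 kcal/mol at ωB97M-V/def2-TZVP//B3LYP-D3(BJ)/def2-SVP in the gas phase, in free energy (harmonic, 1 M), above the reactant at its lowest located minimum. The Grimme route arrives at a barrier of 39.3 kcal/mol at ωB97M-V/def2-TZVP//B3LYP-D3(BJ)/def2-SVP in the gas phase, in free energy (low modes after Grimme, 1 M), above the reactant at its lowest located minimum.

Now where the step leads. The step has a reaction energy of -46.3 kcal/mol at ωB97M-V/def2-TZVP//B3LYP-D3(BJ)/def2-SVP in the gas phase, in electronic energy, between the minima at the two ends of the path. The geometry functional gives a reaction energy of -51.7 kcal/mol at B3LYP-D3(BJ)/def2-SVP in the gas phase, in electronic energy, between the minima at the two ends of the path.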